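The bonds to make and break, as you read them in `COC(OC)[CH2:4][CH2:1][N+:9](C)(C)[O-:8]>>COC(OC)[CH:4]=[CH2:1].C[N:9](C)[OH:8]`, are three: H4-O8 forms, H4-C4 breaks and C1-N9 breaks. The step drawn here, read from left to right, is a Cope elimination. What is the reactant, then? It is an amine oxide, `COC(OC)[CH2:4][CH2:1][N+:9](C)(C)[O-:8]`: N9 carries a formal positive charge and bears two methyl groups, C1 and O8, and O8 carries the formal negative charge. Where does H4 start? On C4, a methylene carbon bonded on one side to C1 and on the other to a carbon bearing two methoxy groups. C1 is the methylene carbon bonded to N9, and O8 and C4 stand in one molecule, joined through N9 and C1. What is new on the right? C4-C1 rises to a double bond in the alkene `[CH2:1]=[CH:4]C(OC)OC`. The second product, `C[N:9](C)[OH:8]`, is a hydroxylamine: O8 now bears the former H4, and N9 is neutral. Gas phase, electronic energies, barriers from the reactant at its lowest located minimum; the geometries come from B3LYP-D3(BJ)/def2-SVP. This step's barrier reads 19.1 kcal/mol at B3LYP/def2-SVP and 18.9 kcal/mol at B3LYP-D3(BJ)/def2-SVP, a move by -0.2 kcal/mol. In its class, 81 steps computed alike, the same change comes to +0.7 kcal/mol in the median and to between -0.2 kcal/mol and +1.6 kcal/mol in eight of ten: this step lies at the lower edge of that span. In size the class's median move, +0.7 kcal/mol, stays under the allowance, so the allowance matters more; what carries over to a next step computed alike is the barrier at B3LYP/def2-SVP plus the class's median, with an allowance of 0.9 kcal/mol, as an estimate of the barrier at B3LYP-D3(BJ)/def2-SVP: eight of ten or more of the steps counted came within the allowance. Taken as it is, this step's barrier at B3LYP/def2-SVP misses the one at B3LYP-D3(BJ)/def2-SVP by 0.2 kcal/mol; with the median added it reads 19.8 kcal/mol and misses by 0.9 kcal/mol: within the allowance; for this one step adding the median widens the miss. This step is itself among the 81 steps counted. B3LYP-D3(BJ)/def2-SVP puts this step's barrier too low: on the same geometries ωB97M-V/def2-TZVP gives 26.5 kcal/mol.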